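At the reactant end of the path, before any bond has started to change, the whole system is the single bicyclic lactone on the left of `CCS[C@@H]1C[C@H:5]2[C:7](C(=O)OC)=[CH:6][C@@H:2]1[C:4](=O)[O:8]2>>CCS[C@@H]1C[CH:5]=[C:7](C(=O)OC)[CH:6]=[CH:2]1.O=[C:4]=[O:8]`. As drawn, from left to right, this step is a retro-Diels-Alder loss of carbon dioxide from the bicyclic adduct of a 2-pyrone and an alkene.

In that reactant, C2 and C5 are the bridgeheads, and each carries one hydrogen. Three links run between them. One is the alkene link: C2 is joined to C6, C6 is doubly bonded to C7, and C7 is joined to C5. Another is the lactone link: C2 is joined to the carbonyl carbon C4, C4 is joined to the ring oxygen O8, and O8 is joined to C5. The remaining link is saturated and has two carbons: a methylene group attached to C5 and a carbon attached to C2 that carries the ethylthio group. Any two of these links, with the bridgeheads, close a six-membered ring.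

As for what the reacting atoms bear, C7 carries the methyl ester group, and C6 carries one hydrogen. C4 carries its carbonyl oxygen. The ethylthio group stands on the ring carbon next to C2, one atom away from the reacting set, and the atom next to C5 on the same link is the methylene group.

Read from left to right, the drawing has two bonds break. C2-C4 breaks, the bond from one bridgehead to the carbonyl carbon. C5-O8 breaks, the bond from the other bridgehead to the ring oxygen. With these two bonds gone, the lactone link leaves as one molecule, made of C4, O8 and the carbonyl oxygen, and in it O8-C4 rises to a double bond. In the ring left behind, C2-C6 rises to a double bond, C7-C5 rises to a double bond, and C6-C7 drops to a single bond.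

The products are `O=C=O` and `CCS[C@H]1[CH:2]=[CH:6][C:7](C(=O)OC)=[CH:5]C1`, a cyclohexadiene whose two double bonds meet at the single bond between C6 and C7. The atoms C2, C5, C6 and C7 stay in the carbocycle from end to end. The carbon bearing the ethylthio group is the one stereocentre left in the product. The methyl ester group stays on C7, now a carbon of the diene, and the ethylthio group stays on its saturated ring carbon, next to C2.

Energies are electronic, at B3LYP-D3(BJ)/def2-SVP in the gas phase, counted from the minimum at the reactant end of the path; how far a bond has come means the share made of its change in Wiberg bond order between the path's two ends. The barrier comes to 31.7 kcal/mol, the reaction energy to -9.5 kcal/mol. The saddle point in numbers: C2-C4 1.82 Å (bond order 0.55) and C5-O8 2.14 Å (bond order 0.29). 55%: so far, on the mean, the two breaking bonds have come at the saddle point; over 246 steps of the class, computed alike, the median is 54%, and the middle eight tenths run from 53% to 55%: this step lies at the upper edge of that span, within a point of its end. These steps split at their median reaction energy, -9.5 kcal/mol: the more downhill half has its saddle points at a median of 54%, the other half at 54%: within a point of each other: in this class the two halves do not part; this step is of the more downhill half. Beside two other classes computed alike, from the most downhill on, each with its median reaction energy and the median of how far the bonds have come at its saddle points: an oxidation of a sulfide or thiophene at sulfur by a peracid, 80 steps: -41.9 kcal/mol, 26%; this step's class, 246 steps: -9.5 kcal/mol, 54%; a [2+2] cycloreversion of a beta-lactam to an alkene and an isocyanate, 36 steps: +13.8 kcal/mol, 66%. Over the steps of this step's class the bond in C2-C4's place is the further along at the saddle point in 0 of every 100, the one in C5-O8's place in 100; in 0 the two are level or no call can be made; in this step C5-O8 is the further along. A next step of this step's class has one point to allow for around the class's median: eight of ten or more of its steps keep within that. At the more reliable ωB97M-V/def2-TZVP the median reaction energy for the oxidation of a sulfide or thiophene at sulfur by a peracid would be about -52 kcal/mol in place of -41.9 kcal/mol.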